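I start with the drawing. The hydrogen member is `[CH2:3]=[CH:9][CH:7]=[CH2:5].FC(F)[CH:2]=[O:8]>>FC(F)[C@@H:2]1[CH2:3][CH:9]=[CH:7][CH2:5][O:8]1`. The methoxy member is `CO/[CH:3]=[CH:9]/[CH:7]=[CH2:5].FC(F)[CH:2]=[O:8]>>CO[C@@H:3]1[CH:9]=[CH:7][CH2:5][O:8][C@@H:2]1C(F)F`. The difluoromethyl group sits on C2, and C2 gains a bond. Two bonds form in each member: C3-C2 and C5-O8. The product ring holds six atoms. C2-O8 drops to a single bond. C3-C9 and C7-C5 drop to single bonds as well, and C9-C7 rises to a double bond. I fix the one change now. A hydrogen on C3 gives way to a methoxy group. That group stands directly on a reacting atom, and its neighbour in the new bond carries the difluoromethyl group.

What could a forecaster make of that from the structures alone? The forecaster reasoned that C3 was the wrong end of the diene for a donor. It reasoned that the donor would push electron density towards the remote carbon C5. The forecaster thought the methoxy group would lose its conjugation with the developing positive charge once C3 pyramidalized. It expected a small help from the raised occupied orbital of the diene. It expected the two groups to come close on adjacent carbons, and it expected repulsion between the lone pairs of the methoxy oxygen and the fluorines. The forecaster expected the hydrogen member to have the lower barrier, and it guessed a size for the gap.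

Unless the sentence names something else, read every energy as electronic energy at ωB97M-V/def2-TZVP on geometries from B3LYP-D3(BJ)/def2-SVP in the gas phase and every barrier as measured from the separated molecules. Now the order of the two members: the blind forecast that the hydrogen member would have the lower barrier holds: the barrier in electronic energy above the separated molecules at ωB97M-V/def2-TZVP//B3LYP-D3(BJ)/def2-SVP in the gas phase for the methoxy member, 24.3 kcal/mol, is higher than that for the hydrogen member, 19.5 kcal/mol. The size of the gap comes next. The blind forecast of 1.5 kcal/mol for the gap by which the hydrogen member would lie below the other, both barriers taken in electronic energy above the separated molecules at ωB97M-V/def2-TZVP//B3LYP-D3(BJ)/def2-SVP in the gas phase, came out 3.3 kcal/mol too small. Barrier against barrier, the barrier in electronic energy above the separated molecules at ωB97M-V/def2-TZVP//B3LYP-D3(BJ)/def2-SVP in the gas phase of the methoxy member lies 4.8 kcal/mol above that of the hydrogen member.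

I turn to the two transition states, one bond at a time. Bond orders are Wiberg bond orders in the IAO basis, at B3LYP-D3(BJ)/def2-SVP. The group stands on C3. My next question goes to the bond at that atom, C3-C2. The two members are about the same in the mean share of their change in bond order that the two forming bonds have made and the share of its change in bond order that C3-C2 has made, all at the transition state. I take that as it stands. Now the other new bond, at the far end of the ring. The share of its change in bond order that C5-O8 has made at the transition state of the hydrogen member, 32%, is smaller than that at the transition state of the methoxy member, 41%.

How evenly do the two new bonds form in each member? The synchronicity at the transition state of the methoxy member, 0.96, is larger than that at the transition state of the hydrogen member, 0.82.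

Where does the step end? The reaction energy in electronic energy between the separate, relaxed molecules of the two sides at ωB97M-V/def2-TZVP//B3LYP-D3(BJ)/def2-SVP in the gas phase for the methoxy member, -27.8 kcal/mol, is higher than that for the hydrogen member, -33.9 kcal/mol.

One last look at the two barriers, on the energies of the geometry's own method. The barrier in electronic energy above the separated molecules at B3LYP-D3(BJ)/def2-SVP in the gas phase for the hydrogen member, 13.8 kcal/mol, is lower than that for the methoxy member, 16.7 kcal/mol.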